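The forecaster had the drawn structures, the bonds that change, the level and the medium, and it had no number from the calculation: no energy and no distance. The step as drawn is `c1c(N2CCN(CC2)Cc2[cH:5][cH:1][c:6](Nc3ccnc4c3ccc(C(F)(F)F)c4)cc2)ccc(F)c1.[CH3:3]>>FC(F)(c1cc2c(c(ccn2)N[C:6]2[C@H:1]([CH3:3])[CH:5]=C(C=C2)CN2CCN(CC2)c2ccc(F)cc2)cc1)F`.

The step is an addition of a small carbon radical to a ring carbon of a six-membered aromatic ring.

The methyl radical carbon is C3, and the ring carbon it joins is C1. C1 sits between C5 and C6, and C6 bears the amino nitrogen. In the drawn product C1 carries the methyl group and a hydrogen. C1-C3 forms, no bond breaks, and C1-C6 and C5-C1 each drop to a single bond.

The forecaster reasoned that the ring would lose its aromatic stabilisation, and that this loss would create a real barrier. It reasoned from the addition of a methyl radical to a plain benzene ring, and it judged that this ring should do slightly better. Attack at C1 should put the unpaired electron on C6 beside the nitrogen, and the lone pair of that nitrogen should help to stabilise it. The forecaster expected the alkyl substituent para to C6 to add a small further benefit, but this is probably mistaken, as that group sits meta to C1, on a carbon where no resonance form puts the unpaired electron. The forecaster thought that attraction between the radical and the large substrate would trim the electronic barrier a little. It concluded that the strong new carbon-carbon bond should make the step give off energy, and that the transition state should be early, with C1-C3 stretched.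

Now the numbers. In what comes next, the scale is gas-phase electronic energy, from the isolated molecules. The origin of both energies and geometries is OrbMol v2, a neural network potential.

The step comes with a -18.2 kcal/mol reaction energy, between the separate, relaxed molecules of the two sides. Its climb comes out as a 7.5 kcal/mol barrier. The blind forecast of 7.0 kcal/mol for the barrier ended up 0.5 kcal/mol too low. The path was traced from one starting conformer.

Next, the ring bonds on either side of C1. The aromatic ring of the substrate has C1-C6 of length 1.39 Å in the path's first minimum and a C5-C1 distance of 1.39 Å at the path's reactant end. Then comes a C1-C6 distance of 1.41 Å at the transition state, with C5-C1 at 1.41 Å at the saddle. The single bonds of the drawing appear as a C1-C6 distance of 1.50 Å in the path's last minimum and a C5-C1 distance of 1.50 Å at the end of the path.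

For the forming bond, the computation finds C1-C3 at 1.55 Å at the path's product end and a C1-C3 distance of 2.20 Å in the transition state. The forecast of 2.30 Å for C1-C3 lay 0.10 Å too long. The potential imitates ωB97M-V/def2-TZVPD. One shift fitted to DFT on like steps raised the energy of the separated reactants by four tenths of a kcal/mol.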